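The forecaster saw the structures, the bonds that change, the level and the medium, and it saw no energy, no length and no other number from the calculation. The reaction as drawn is `CO/C(C)=[C:5](\[NH2+:6]c1ccc(C#N)cc1)[O-:9].[OH2:1]>>CO/C(C)=[C:5](\[NH:6]c1ccc(C#N)cc1)[OH:9].[OH2:1]`. As drawn, from left to right, this step is a proton transfer step of an addition of a nitrogen nucleophile to a heterocumulene (the proton moves in the zwitterion over one relay molecule). Partner A is `CO/C(C)=[C:5](/[O-:9])[NH2+:6]c1ccc(C#N)cc1`, which bears H6, C5, N6 and O9, and partner B is `[OH2:1]`, which bears O1 and H1. In partner A, N6 carries two hydrogens, H6 among them, along with the para-cyanophenyl ring and C5, and it bears the formal positive charge. O9 stands on the same carbon C5 and bears the formal negative charge. C5 is double-bonded to a carbon that carries a methoxy group and a methyl group. Partner B is one water molecule. Reading the two sides against each other, H6-N6 breaks and H6-O1 forms, while O1-H1 breaks and O9-H1 forms. On the right, N6 keeps one hydrogen and O9 bears the former H1, both formal charges are gone, and the water molecule holds H6 in place of H1.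

The forecaster reasoned that the para-cyanophenyl ring would pull electron density from the nitrogen and make the protonated nitrogen strongly acidic. It also reasoned that the neutral product would shed the separation of charge, so that the step should be strongly downhill. A step of that kind through an organized ring of atoms should have a transition state that resembles the complex of the two partners. The forecaster concluded that the transition state should be early, and it pictured H6 as having only started to leave N6. It expected H6-N6 to be stretched from its normal bonded value, and it expected H6-O1 to stay longer than a covalent bond. For the energy, the forecaster reasoned that binding to a complex should lower the reference point, and that the climb above that complex should be small. It concluded that the net barrier above the separated molecules should be positive.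

The energies come next. For all of them, barriers are counted from the separated molecules; unless something else is named they are given in electronic energy, in a conductor-like polarizable continuum model of water, at M06-2X/def2-TZVP//B3LYP-D3(BJ)/ma-def2-SVP (with p functions on hydrogen); the geometries were optimised in that medium too. Between the two sides of the step the calculation gives a -17.7 kcal/mol reaction energy in electronic energy between the separate, relaxed molecules of the two sides at M06-2X/def2-TZVP//B3LYP-D3(BJ)/ma-def2-SVP (with p functions on hydrogen) in a conductor-like polarizable continuum model of water. The saddle point comes with a 5.7 kcal/mol barrier in electronic energy above the complex of the two partners at M06-2X/def2-TZVP//B3LYP-D3(BJ)/ma-def2-SVP (with p functions on hydrogen) in a conductor-like polarizable continuum model of water. The same saddle point also carries a -1.9 kcal/mol barrier in electronic energy above the separated molecules at M06-2X/def2-TZVP//B3LYP-D3(BJ)/ma-def2-SVP (with p functions on hydrogen) in a conductor-like polarizable continuum model of water. The blind forecast of 4.0 kcal/mol for the barrier in electronic energy above the separated molecules at M06-2X/def2-TZVP//B3LYP-D3(BJ)/ma-def2-SVP (with p functions on hydrogen) in a conductor-like polarizable continuum model of water lies 5.9 kcal/mol over the calculated value. The minus sign means that the saddle point lies below the separated molecules, which first bind to a complex 7.6 kcal/mol below them.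

Reshaping the two molecules for the saddle point costs energy: the electronic distortion energy of partner B at B3LYP-D3(BJ)/ma-def2-SVP (with p functions on hydrogen) in a conductor-like polarizable continuum model of water, 20.2 kcal/mol, is larger than that of partner A, 15.2 kcal/mol. Against this stands an electronic interaction energy of -36.7 kcal/mol between the two distorted partners at the transition state at B3LYP-D3(BJ)/ma-def2-SVP (with p functions on hydrogen) in a conductor-like polarizable continuum model of water.

The geometry follows the protons one at a time. H6 starts on N6, with H6-N6 measuring 1.05 Å at the reactant end of the path. The optimised saddle point has H6-N6 measuring 1.21 Å at the transition state. The forecast of 1.17 Å for H6-N6 is 0.04 Å shorter than the calculated value and counts as a hit. H6 ends on O1, with H6-O1 measuring 0.97 Å at the product end of the path. The saddle point structure shows H6-O1 measuring 1.32 Å at the transition state. The forecast of 1.33 Å for H6-O1 is 0.01 Å longer than the calculated value and counts as a hit. The other proton, H1, starts on O1, with O1-H1 measuring 1.00 Å at the reactant end of the path, and it ends on O9, with O9-H1 measuring 0.99 Å at the product end of the path. Between these two ends the computed structure has O1-H1 measuring 1.20 Å at the transition state and O9-H1 measuring 1.23 Å. O9-H1 at the transition state, 1.23 Å, is shorter than H6-O1, 1.32 Å.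

How far have the bonds come at that point? Here, by bond order is meant the Wiberg bond order in the IAO basis, by charge the IAO charge, at B3LYP-D3(BJ)/ma-def2-SVP (with p functions on hydrogen). The two bonds at H6 show an H6-N6 bond order of 0.52 at the transition state and an H6-O1 bond order of 0.36. The two bonds at H1 show an O1-H1 bond order of 0.46 and an O9-H1 bond order of 0.42. The carbon-oxygen bond of partner A has a C5-O9 bond order of 1.19. H6-N6 has covered 33% of the way to its product bond order, and H6-O1 has covered 35% of the way to its product bond order. At the transition state, H6-O1 and H6-N6 are about equally far along. O1-H1 has covered 46% of the way to its product bond order at the transition state, and O9-H1 has covered 48% of the way to its product bond order. Along the path O9-H1 and O1-H1 change together. The path has a single stage. The four forming and breaking bonds have made 40% of their change in bond order on average at the transition state. On the position of the saddle point along the path, the blind forecast that the transition state would be early does not hold: the saddle point is central.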